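The structures to read are `C[Se@@:4](=[O:2])[C:8]1([CH3:9])CCCC1>>C[Se:4][OH:2].C1CC[C:8](=[CH2:9])C1`. The forecaster pictured the oxygen on Se4 reaching across to pull H9 from the methyl carbon C9. It pictured the ring carbon C8 letting go of Se4 in the same kinetic step.

The step drawn here, read from left to right, is a selenoxide syn elimination.

In the reactant, Se4 carries a methyl group, O2 and the ring carbon C8. C8 belongs to a five-membered carbon ring and also bears C9, so it has no hydrogen of its own. On the right stand two molecules: one has the former H9 on O2, and the other has a double bond between C8 and C9. In the drawing, H9-O2 forms, H9-C9 breaks and C8-Se4 breaks, while C9-C8 rises to a double bond and Se4-O2 drops to a single bond. The atoms H9, C9, C8, Se4 and O2 are linked in that sequence in the reactant, and the new bond H9-O2 joins the two ends of this chain. Neither the methyl group on Se4 nor the four other ring carbons appear among the changing bonds.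

The forecaster reasoned that the selenoxide oxygen is strongly basic and well placed. It thought that the carbon-selenium bond is long and weak. The forecaster argued that C8 is fully substituted and that loosening its bond to Se4 should ease its change toward planarity. That should lower the barrier against a simple secondary case. The forecaster judged that H9 sits on an unactivated methyl group and that the exocyclic alkene is a less stabilised product. It argued that these two points should push the barrier the other way. The forecaster concluded that the quaternary centre should leave the barrier somewhat under that of a secondary case.

For the geometry, the forecaster assumed that the motion of H9 should be the main event at the saddle point. It expected H9-C9 to be broken and H9-O2 to be formed to about the same degree. That should make the transition state central. The forecaster expected H9 to stand close to midway between C9 and O2, with H9-O2 the shorter of the two bonds.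

Now to the calculation. The level is ωB97M-V/def2-TZVP//B3LYP-D3(BJ)/def2-SVP in the gas phase and the energies are given in free energy (low modes after Grimme, 1 atm), unless something else is named; a barrier is counted from the reactant at its lowest located minimum. The path runs in one stage. The climb to the saddle point comes out as a 22.3 kcal/mol barrier in free energy (low modes after Grimme, 1 atm) above the reactant at its lowest located minimum at ωB97M-V/def2-TZVP//B3LYP-D3(BJ)/def2-SVP in the gas phase. The blind forecast of 19.0 kcal/mol for the barrier in free energy (low modes after Grimme, 1 atm) above the reactant at its lowest located minimum at ωB97M-V/def2-TZVP//B3LYP-D3(BJ)/def2-SVP in the gas phase lies 3.3 kcal/mol under the calculated value. The energy balance of the whole step is a -11.6 kcal/mol reaction energy in free energy (low modes after Grimme, 1 atm) between the separate, relaxed molecules of the two sides at ωB97M-V/def2-TZVP//B3LYP-D3(BJ)/def2-SVP in the gas phase.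

Geometry comes next, beginning with the two bonds to H9. On the carbon side of H9, the optimised structures have H9-C9 at 1.10 Å at the reactant end of the path and H9-C9 at 1.28 Å at the transition state. The forecast of 1.32 Å for H9-C9 is 0.04 Å longer than the calculated value and counts as a hit. On the oxygen side they have H9-O2 at 0.98 Å at the product end of the path and H9-O2 at 1.34 Å at the transition state. The forecast of 1.28 Å for H9-O2 is 0.06 Å shorter than the calculated value and counts as a hit. However, the guess that H9-O2 would be shorter than H9-C9 at the transition state does not hold. The bond from Se4 to the ring carbon spans C8-Se4 at 2.05 Å at the reactant end of the path and C8-Se4 at 2.61 Å at the transition state.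

The atoms of the chain also carry charges. By bond order is meant the Wiberg bond order in the IAO basis, by charge the IAO charge, at B3LYP-D3(BJ)/def2-SVP. For the selenium end, the calculation has 1.04 e on Se4 at the reactant end of the path and 0.64 e on Se4 at the transition state. The ring carbon shows -0.08 e on C8 at the reactant end of the path and 0.07 e on C8 at the transition state. At the oxygen there is -0.88 e on O2 at the reactant end of the path and -0.73 e on O2 at the transition state, and the migrating atom has 0.15 e on H9 at the reactant end of the path and 0.23 e on H9 at the transition state.

How far each bond has come is the last question. The saddle point carries a bond order of 0.36 for H9-O2, a bond order of 0.54 for H9-C9 and a bond order of 0.37 for C8-Se4. Between the two carbons of the new alkene stands a bond order of 1.31 for C9-C8. The bond order of H9-C9 at the transition state, 0.54, is larger than that of C8-Se4, 0.37. Along the path H9-C9 and H9-O2 change together. At the transition state, H9-C9 and H9-O2 are about equally far along. H9-O2 stands at 43% of its change in bond order at the transition state, and H9-C9 stands at 44% of its change in bond order. C8-Se4 stands at 53% of its change in bond order. The step as a whole has a synchronicity of 0.94 at the transition state. The three forming and breaking bonds have made 47% of their change in bond order on average at the transition state. The blind forecast that the transition state would be central holds: the transition state is central.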